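`C[S@@:4]([CH2:9][CH3:8])=[N:6]S(=O)(=O)c1cccc(Cl)c1`

What has to happen to the bonds H8-N6, H8-C8 and C9-S4 in `C[S@@:4]([CH2:9][CH3:8])=[N:6]S(=O)(=O)c1cccc(Cl)c1>>[CH2:8]=[CH2:9].C[S:4][NH:6]S(=O)(=O)c1cccc(Cl)c1`, and what does each reacting atom bear at either end of the step?

As drawn, from left to right, this step is a syn elimination of a sulfilimine over five centres, the nitrogen taking the beta hydrogen, giving an alkene and a sulfenamide.

H8-N6 forms, and H8-C8 and C9-S4 break. The reactant is one molecule, a sulfilimine. Its sulfur, S4, is drawn as a stereocentre and carries a methyl group, an ethyl group attached through C9, and a double bond to N6. C9 is the methylene carbon of that ethyl group. C8 is the methyl end of the same group, and H8 is one of its three hydrogens. N6 bears no hydrogen in the reactant. Its substituent beyond S4 is a sulfonyl group, whose sulfur carries two oxygens and a benzene ring with a chlorine atom meta to the sulfonyl group.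

The right-hand side of the drawing holds two molecules. One is ethene, in which C8-C9 rises to a double bond and C8 and C9 are both methylene carbons. The other is the sulfenamide, in which N6 bears the former H8 and the sulfonyl group, and S4 bears the methyl group and a single sulfur-nitrogen bond in place of the double one.

In this class one molecule passes through the saddle point; its barriers here are measured from the reactant at its lowest located minimum, at B3LYP-D3(BJ)/def2-SVP, gas phase, on that level's own geometries and harmonic frequencies.

Vibrations keep half a quantum each even at absolute zero: the zero-point energy; its change on the way to the saddle point goes into the barrier.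

A correction of -3.6 kcal/mol leads from this step's barrier of 23.0 kcal/mol in electronic energy to 19.4 kcal/mol with zero-point energy.

95 steps counted for the class: a median correction of -3.7 kcal/mol, four in five between -3.9 kcal/mol and -3.5 kcal/mol; this step's correction lies inside that range.

With only the electronic barrier of a further step in hand: take off 3.7 kcal/mol, keep 0.2 kcal/mol as margin; at least four of five counted steps lay inside.

Tried on this step: 23.0 kcal/mol with 3.7 kcal/mol taken off comes to 19.3 kcal/mol; the calculation gives 19.4 kcal/mol: 0.1 kcal/mol off, inside the margin. On the same geometries the more reliable ωB97M-V/def2-TZVP gives this step an electronic barrier of 34.6 kcal/mol.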